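In `COC(=O)[C:7]1=[CH:1][C@H:5]2[C@@H](C(=O)C(F)(F)F)C[C@@H:8]1[O:2][C:4]2=O>>COC(=O)[C:7]1=[CH:8]C[C@H](C(=O)C(F)(F)F)[CH:5]=[CH:1]1.O=[C:4]=[O:2]`, the reactant carries a methyl ester group on C7, an alkene carbon whose double-bond partner C1 bears one hydrogen. The neighbour of C1 is C5, which holds one hydrogen, the carbonyl carbon C4 of a lactone, and a ring carbon bearing a trifluoroacetyl group. That ring carbon is followed by a methylene group and then C8, which is bonded back to C7. Six carbon atoms make up this ring. C8 holds one hydrogen and the lactone oxygen O2, and O2 is bonded to C4, which also bears a carbonyl oxygen. The lactone unit of C4 and O2 thereby links C5 to C8 across the carbon ring. The trifluoroacetyl group stands one atom away from C5, and the methylene group stands next to C8. In the reaction, C5-C4 and C8-O2 break. C4 leaves with O2 and its carbonyl oxygen as carbon dioxide, and O2-C4 rises to a double bond. In the carbon ring, C5-C1 and C7-C8 rise to double bonds, and C1-C7 drops to a single bond. C5 and C8 are now alkene carbons with one hydrogen each. The numbers of 57 reactions of our own computing, each, as drawn, a retro-Diels-Alder loss of carbon dioxide from the bicyclic adduct of a 2-pyrone and an alkene, stand together on a card (a summary in numbers, counted over reactions of one class) of this reaction's class; these reactions all start from the adduct of 2-pyrone, methyl 2-pyrone-3-carboxylate or methyl 2-pyrone-5-carboxylate, and a monosubstituted alkene. Electronic energies throughout, at ωB97M-V/def2-TZVP//B3LYP-D3(BJ)/def2-SVP in the gas phase; barriers are measured from the minimum at the reactant end of the path. On the card the middle eight tenths of the barriers run from 35.9 kcal/mol to 39.8 kcal/mol, around a median of 38.5 kcal/mol. With each member left out in turn, the median of the others misses its barrier by 1.1 kcal/mol on the mean and comes within two kcal/mol for 81% of them. Left out in its turn, this reaction is given 38.5 kcal/mol. The calculation on this reaction itself puts the barrier at 37.6 kcal/mol. Held against the range that eight in ten of the card's barriers fill, this barrier lies inside it. By 0.9 kcal/mol the estimate is too high: a miss about as large as the card's mean error, 1.1 kcal/mol. At the saddle point, for C5-C4 the card's middle eight tenths run from 1.79 Å to 1.84 Å, the card's estimate is 1.83 Å, the calculated length 1.84 Å; for C8-O2 the card's middle eight tenths run from 2.12 Å to 2.19 Å, the card's estimate is 2.14 Å, the calculated length 2.14 Å.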